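`c1csc([C:1]#[N+:8][O-:6])c1.O=C/[CH:2]=[CH:4]/Cl`

Notes to self, on what "the barrier" of one saddle point means. Start with the groups. C1 carries the thiophene ring, bound through the ring carbon next to sulfur, and it is triply bonded to N8, which holds O6; N8 has a formal plus charge and O6 a formal minus charge. In the other molecule C2 carries the aldehyde group, C4 carries the chlorine, and C4-C2 is a trans double bond as drawn. The reaction: `c1csc([C:1]#[N+:8][O-:6])c1.O=C/[CH:2]=[CH:4]/Cl>>O=C[C@@H:2]1[O:6][N:8]=[C:1](c2cccs2)[C@H:4]1Cl`. As drawn, from left to right, this step is a 1,3-dipolar cycloaddition of a nitrile oxide to an alkene. Two bonds form, C1-C4 and O6-C2. The product holds a five-membered ring of C1, N8, O6, C2 and C4. C4-C2 drops to a single bond, and C1-N8 is drawn double on the product side. In the transition state the reacting atoms form a ring of five, and the arrangement at the carbonyl group on C2 is s-cis.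

How high is this saddle point? And what happens to that number when the kind of energy or the zero of the count is changed?

Unless something else is named, an energy here is an electronic energy at ωB97M-V/def2-TZVP on geometries from B3LYP-D3(BJ)/def2-SVP in the gas phase and a barrier is counted from the separated molecules. On that footing the step has a 12.6 kcal/mol barrier at ωB97M-V/def2-TZVP//B3LYP-D3(BJ)/def2-SVP in the gas phase, in electronic energy, above the separated molecules. Zero-point energy is the first switch, and the step then has a 13.4 kcal/mol barrier at ωB97M-V/def2-TZVP//B3LYP-D3(BJ)/def2-SVP in the gas phase, in electronic energy with zero-point energy, above the separated molecules.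

The enthalpy of activation is the difference in enthalpy between the saddle point and the starting point of the count. For this step the calculation gives a 13.0 kcal/mol barrier at ωB97M-V/def2-TZVP//B3LYP-D3(BJ)/def2-SVP in the gas phase, in enthalpy, above the separated molecules. Next comes free energy, with a 26.1 kcal/mol barrier at ωB97M-V/def2-TZVP//B3LYP-D3(BJ)/def2-SVP in the gas phase, in free energy (harmonic, 1 atm), above the separated molecules. A new treatment of the low modes gives a 27.0 kcal/mol barrier at ωB97M-V/def2-TZVP//B3LYP-D3(BJ)/def2-SVP in the gas phase, in free energy (low modes after Grimme, 1 atm), above the separated molecules. The standard state is the final switch. With the low modes after Grimme, the same saddle point has a 25.1 kcal/mol barrier at ωB97M-V/def2-TZVP//B3LYP-D3(BJ)/def2-SVP in the gas phase, in free energy (low modes after Grimme, 1 M), above the separated molecules. With the harmonic treatment, it has a 24.2 kcal/mol barrier at ωB97M-V/def2-TZVP//B3LYP-D3(BJ)/def2-SVP in the gas phase, in free energy (harmonic, 1 M), above the separated molecules.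

Now the zero. Starting from the complex, the saddle point has a 17.4 kcal/mol barrier at ωB97M-V/def2-TZVP//B3LYP-D3(BJ)/def2-SVP in the gas phase, in electronic energy, above the complex of the two partners. The same start also carries an 18.7 kcal/mol barrier at ωB97M-V/def2-TZVP//B3LYP-D3(BJ)/def2-SVP in the gas phase, in free energy (low modes after Grimme, 1 atm), above the complex of the two partners. For the other standard state, the entry is an 18.7 kcal/mol barrier at ωB97M-V/def2-TZVP//B3LYP-D3(BJ)/def2-SVP in the gas phase, in free energy (low modes after Grimme, 1 M), above the complex of the two partners.

How far apart do the two zeros lie? Counted from the complex of the two partners the barrier in electronic energy at B3LYP-D3(BJ)/def2-SVP in the gas phase is 7.5 kcal/mol higher than counted from the separated molecules. The depth of the complex is no sharp number here: in a double-zeta basis close partners borrow each other's basis functions, and that lowers both the complex and the transition state by a few kcal/mol against the separated molecules.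

Where does the step lead? The path spans a -31.2 kcal/mol reaction energy at B3LYP-D3(BJ)/def2-SVP in the gas phase, in electronic energy, between the minima at the two ends of the path. It also spans a -41.7 kcal/mol reaction energy at ωB97M-V/def2-TZVP//B3LYP-D3(BJ)/def2-SVP in the gas phase, in electronic energy, between the minima at the two ends of the path.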